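`CC(=O)C[S:3]C.C[CH:5](C)[Cl:9]`

Two methyl groups and the chlorine Cl9 sit on C5. A methyl group and a methylene sit on S3, and that methylene carries the ketone carbonyl. The step as drawn is `CC(=O)C[S:3]C.C[CH:5](C)[Cl:9]>>CC(=O)C[S@@+:3](C)[CH:5](C)C.[Cl-:9]`. As drawn, from left to right, this step is a bimolecular alkylation of a sulfide by an alkyl halide to a sulfonium salt. The bond S3-C5 forms and the bond C5-Cl9 breaks. The left side is a neutral pair; the right side is a cation and a chloride anion. The sulfur on the right bears three carbons: the methyl carbon, the methylene carbon and C5.

What should happen at these atoms? From the structures one would expect S3 to attack C5 from the side opposite Cl9. The forecaster reasoned that the substrate was only secondary and that sulfur would be at the backside throughout, so it expected one stage with no intermediate carbocation. The forecaster reasoned that inversion at the carbon would couple the two bond changes, so it expected them to change together. Charge should separate along the way and the sulfur should be a weak nucleophile, so the forecaster expected a late transition state. The forecaster judged that the methyl groups on C5 would hinder the attack, that the ketone would dull S3 and that the charged product side would add to the barrier.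

How are the energies counted? Unless something else is named, an energy here is an electronic energy at B3LYP-D3(BJ)/ma-def2-SVP (with p functions on hydrogen) in a conductor-like polarizable continuum model of acetonitrile, and a barrier is counted from the complex of the two partners; the geometries were optimised in that medium too.

How are the bonds gauged? The charges are IAO charges and the bond orders are of Wiberg's kind, in the IAO basis.

The atoms to watch are S3, C5 and Cl9. At 2% of the stretch of the path in which the bonds change the electronic energy at B3LYP-D3(BJ)/ma-def2-SVP (with p functions on hydrogen) in a conductor-like polarizable continuum model of acetonitrile is 6.2 kcal/mol above the complex of the two partners, with S3-C5 at 3.12 Å (bond order 0.02), C5-Cl9 at 2.02 Å (0.82).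

Where does the transition state lie? The transition state lies at 49% of the stretch of the path in which the bonds change. The blind forecast that the transition state would be late does not hold: judged by how far the bond changes have come at the transition state, 50% on average (under 40% early, over 60% late), the transition state is central; the per cent of the stretch says where it lies on the way, which is another measure.

How high does it stand? A second level on the same geometries gives a barrier in electronic energy above the complex of the two partners at ωB97M-V/def2-TZVP//B3LYP-D3(BJ)/ma-def2-SVP (with p functions on hydrogen) in a conductor-like polarizable continuum model of acetonitrile that comes to 27.5 kcal/mol. The geometry's own level gives a barrier in electronic energy above the complex of the two partners at B3LYP-D3(BJ)/ma-def2-SVP (with p functions on hydrogen) in a conductor-like polarizable continuum model of acetonitrile that comes to 18.7 kcal/mol. The blind forecast of 25.0 kcal/mol for the barrier in electronic energy above the complex of the two partners at B3LYP-D3(BJ)/ma-def2-SVP (with p functions on hydrogen) in a conductor-like polarizable continuum model of acetonitrile came out 6.3 kcal/mol too high.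

Do the two bonds change together or one after the other? The blind forecast that the two bonds would change together along the path does not hold: along the path C5-Cl9 changes before S3-C5. C5-Cl9 reaches half of its change at 36% of the stretch of the path in which the bonds change, and S3-C5 reaches half of its change at 62% of that stretch.

What do S3 and Cl9 look like toward the far side of the stretch? At 96% of the stretch of the path in which the bonds change the electronic energy at B3LYP-D3(BJ)/ma-def2-SVP (with p functions on hydrogen) in a conductor-like polarizable continuum model of acetonitrile is 6.6 kcal/mol above the complex of the two partners, with S3-C5 at 2.08 Å (bond order 0.79), C5-Cl9 at 3.09 Å (0.03).

The point at 96% of that stretch is not the path's end: its energy stands 9.4 kcal/mol above the minimum at the product end of the path. The calculation finds a -2.8 kcal/mol reaction energy in electronic energy between the minima at the two ends of the path at B3LYP-D3(BJ)/ma-def2-SVP (with p functions on hydrogen) in a conductor-like polarizable continuum model of acetonitrile.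

The blind forecast that the path would run in one stage holds: the path runs in one stage.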